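Which groups sit on the reacting atoms and on the atoms next to them? The structures as drawn say: `C[C:8](=[O:10])[C:3](c1ccccn1)=[C:1]=[O:6].CO[C:7]#[CH:5]>>CO[c:7]1[c:1](=[O:6])[c:3](-c2ccccn2)[c:8](C)[o:10][cH:5]1`. The step drawn here, read from left to right, is a [4+2] cycloaddition of an alpha-oxoketene with an alkyne to a 4H-pyran-4-one.

What does the alpha-oxoketene `C[C:8](=[O:10])[C:3](c1ccccn1)=[C:1]=[O:6]` carry? C3 bears three groups. One is a pyridine ring, attached through the ring carbon beside the nitrogen. One is the acetyl group, whose carbonyl carbon is C8 and whose oxygen is O10, with a methyl group on C8. The third is the ketene unit, in which C3 is double-bonded to C1 and C1 is double-bonded to O6. O10, C8, C3 and C1 make up a chain of four atoms.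

And the alkyne `CO[C:7]#[CH:5]`? Its triple bond joins C7 and C5. C7 bears a methoxy group, attached through its oxygen, and C5 bears a hydrogen.

Which new bonds join the two molecules? Two bonds form. O10-C5 forms between the acetyl oxygen and the alkyne carbon with the hydrogen. C1-C7 forms between the ketene carbon and the alkyne carbon with the methoxy group.

What becomes of the bonds already present? O10-C8 drops to a single bond, C8-C3 rises to a double bond, C3-C1 drops to a single bond, and C5-C7 drops to a double bond. No bond breaks as drawn.

What is new in the product `CO[c:7]1[cH:5][o:10][c:8](C)[c:3](-c2ccccn2)[c:1]1=[O:6]`? It holds a new ring of six atoms, with O10 as the ring oxygen. C1 is now a ring carbon, bonded to C3 and C7 and bearing O6 as a carbonyl oxygen.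

Electronic energies in the gas phase, barriers from the separated molecules; both levels on geometries from B3LYP-D3(BJ)/def2-SVP. This step's barrier is 28.4 kcal/mol at B3LYP/def2-SVP and 21.9 kcal/mol at B3LYP-D3(BJ)/def2-SVP: it moves by -6.5 kcal/mol. In its class, 127 steps computed alike, the same change comes to -6.0 kcal/mol in the median and to between -6.9 kcal/mol and -5.2 kcal/mol in eight of ten: this step lies inside that span. The barrier at B3LYP/def2-SVP with the class's median added came within 0.9 kcal/mol of the barrier at B3LYP-D3(BJ)/def2-SVP in eight of ten or more of these steps: allow for as much on a next step of the class. On this step itself 28.4 kcal/mol with the median added gives 22.4 kcal/mol, 0.5 kcal/mol from the 21.9 kcal/mol at B3LYP-D3(BJ)/def2-SVP: within that allowance; with nothing added the two barriers lie 6.5 kcal/mol apart; this step is itself among the 127 steps counted.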